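Both paths start from one and the same molecule, `C1COC([C:2](=[CH2:8])/[CH:3]=[CH:10]\[CH:7]=[CH:4]/[CH3:6])O1`. Its backbone is an open chain of seven carbons. C8 is a methylene end, joined by a double bond to C2; C3 and C10 share a second double bond, C7 and C4 a third, and C6 is the methyl group at the other end of the chain. A five-membered ring holding two oxygen atoms hangs from the chain. That ring stands on C2.

The two paths have a common start. Each moves H6 from C6 to another carbon of the same molecule, and in each H6-C6 breaks. The double bonds then shift along the chain in the same way over the stretch from C6 to C3: C6-C4 rises to a double bond, C4-C7 drops to a single bond, C7-C10 rises to a double bond, and C10-C3 drops to a single bond.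

The fork lies in the carbon that receives H6. Counted along the chain from C6, C8 is the seventh carbon and C3 the fifth. The one-seven hydrogen shift is drawn as `C1COC([C:2](=[CH2:8])/[CH:3]=[CH:10]\[CH:7]=[CH:4]/[CH3:6])O1>>C1COC(/[C:2]([CH3:8])=[CH:3]/[CH:10]=[CH:7]\[CH:4]=[CH2:6])O1`. Here H6-C8 forms, C2-C8 drops to a single bond and C3-C2 rises to a double bond. The product is `[CH2:6]=[CH:4]/[CH:7]=[CH:10]\[CH:3]=[C:2](/[CH3:8])C1OCCO1`, in which three double bonds again alternate with single bonds along seven carbons, C8 is now a methyl group and C6 is now a methylene end. The one-five hydrogen shift is drawn as `C=C(C1OCCO1)/[CH:3]=[CH:10]\[CH:7]=[CH:4]/[CH3:6]>>C=C(C1OCCO1)[CH2:3]/[CH:10]=[CH:7]\[CH:4]=[CH2:6]`. Here H6-C3 forms, and the methylene end at C8 stays as drawn in the reactant. The product is `[CH2:6]=[CH:4]/[CH:7]=[CH:10]\[CH2:3]C(=C)C1OCCO1`, in which the saturated carbon C3 separates the methylene double bond from the two double bonds at the other end of the chain.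

Three questions are open. How far has the transfer come at each transition state? How high is each barrier? And what distinguishes the two transition states?

Charges are IAO charges and bond orders are Wiberg bond orders in the IAO basis, at B3LYP-D3(BJ)/def2-SVP. At the methylene end, H6-C8 has covered 48% of the way to its product bond order at the transition state of the one-seven hydrogen shift to EZ-alkenes path. At C3, H6-C3 has covered 47% of the way to its product bond order at the transition state of the one-five hydrogen shift to Z-alkene path.

The heights of the two saddle points come next. Energies are given in electronic energy at ωB97M-V/def2-TZVP//B3LYP-D3(BJ)/def2-SVP in the gas phase and a barrier is counted from the reactant at its lowest located minimum, unless something else is named. Between the two paths, going from the one-seven hydrogen shift to EZ-alkenes path to the one-five hydrogen shift to Z-alkene path raises the barrier in electronic energy above the reactant at its lowest located minimum at ωB97M-V/def2-TZVP//B3LYP-D3(BJ)/def2-SVP in the gas phase by 13.4 kcal/mol, from 25.5 kcal/mol to 38.9 kcal/mol. On these numbers, the one-seven hydrogen shift to EZ-alkenes path is favoured over the one-five hydrogen shift to Z-alkene path, of the paths computed. The two products can be set side by side as well: the reaction energy in electronic energy between the reactant and the product, each at its lowest located minimum at ωB97M-V/def2-TZVP//B3LYP-D3(BJ)/def2-SVP in the gas phase on the one-seven hydrogen shift to EZ-alkenes path, -4.5 kcal/mol, is lower than that on the one-five hydrogen shift to Z-alkene path, 0.1 kcal/mol.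

What, then, distinguishes the transition states? One thing to ask is where each stands along its path. The transition state is central in both paths. Another is how the breaking bond and the forming bond stand relative to each other in each case. H6-C6 and H6-C8 are about equally far along at the transition state of the one-seven hydrogen shift to EZ-alkenes path, and at the transition state of the one-five hydrogen shift to Z-alkene path, H6-C6 and H6-C3 are about equally far along. The side that H6 is leaving offers a further comparison: the two paths are about the same in the share of its change in bond order that H6-C6 has made, the charge on H6 and the charge on C6, all at the transition state.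

What differs is the carbon taking up H6, a methylene end in one path and a chain carbon next to C2 in the other. The calculation places -0.34 e on C8 at the transition state of the one-seven hydrogen shift to EZ-alkenes path, and for the rival path it places -0.21 e on C3 at the transition state of the one-five hydrogen shift to Z-alkene path.

A second pair of barriers stands beside the first: the barrier in electronic energy above the reactant at its lowest located minimum at B3LYP-D3(BJ)/def2-SVP in the gas phase on the one-seven hydrogen shift to EZ-alkenes path, 19.7 kcal/mol, is lower than that on the one-five hydrogen shift to Z-alkene path, 37.7 kcal/mol.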